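Note to self, start from what sits on the reacting atoms in `C[C:1]1=[C:4](c2c(F)c(F)c(F)c(F)c2F)[CH2:6][S:8](=O)(=O)[CH2:5]1>>C[C:1]([C:4](c1c(F)c(F)c(F)c(F)c1F)=[CH2:6])=[CH2:5].O=[S:8]=O`. The step drawn here, read from left to right, is a cheletropic loss of sulfur dioxide from a 3-sulfolene to a diene. C1 carries a methyl group and C4 carries a pentafluorophenyl ring, attached through one ring carbon, with fluorine on each of the other five ring carbons. C1 and C4 are the alkene carbons of the reactant. The reactant's other ring is five-membered and runs C1, C4, C6, S8, C5 and back to C1. C5 stands on the methyl side of that ring and C6 on the aryl side; each is a methylene carbon with two hydrogens and a bond to S8. S8 is a sulfone sulfur, with two oxo oxygens beside its two carbon neighbours. Every atom is formally neutral as drawn. One molecule stands on the left and two on the right, and no other reagent is drawn. C6-S8 breaks and C5-S8 breaks in the same step. The sulfur and its two oxygens end up as `O=S=O`. C6-C4 rises to a double bond, C1-C5 rises to a double bond, and C4-C1 drops to a single bond. The diene `[CH2:5]=[C:1](C)[C:4](=[CH2:6])c1c(F)c(F)c(F)c(F)c1F` is a four-carbon chain C5, C1, C4, C6, and both of its ends are unsubstituted methylene carbons. The geometries are those optimised in the gas phase, and a solvent model enters by single-point energies on them; each barrier stands above the reactant at its lowest located minimum; all barriers rest on electronic energies from B3LYP-D3(BJ)/def2-SVP. From the gas phase to a conductor-like polarizable continuum model of toluene this step's barrier goes from 22.6 kcal/mol to 23.4 kcal/mol, and the shift is +0.8 kcal/mol. Taking the 494 counted steps of the class together, the median of the shifts is +0.7 kcal/mol, and +0.1 kcal/mol to +1.2 kcal/mol is the span of eight in ten; this step belongs to those counted and lies within that span. When a further step of the class is taken up, the class's rule gives that step's barrier in the conductor-like model of toluene as the one in the gas phase plus 0.7 kcal/mol; the margin on that is 0.6 kcal/mol, the span's greatest distance from the median; the margin speaks of the shift alone and leaves open whether the continuum model is right; at 0.6 kcal/mol the margin is over half of the median's 0.7 kcal/mol: the rule says which way the barrier shifts rather than how far. This step's barrier by the rule is 22.6 kcal/mol plus 0.7 kcal/mol, which is 23.3 kcal/mol; in the conductor-like model of toluene the calculation finds 23.4 kcal/mol, and that leaves 0.1 kcal/mol, inside the margin; with nothing added the gap would be 0.8 kcal/mol. B3LYP-D3(BJ)/def2-SVP puts this step's gas-phase barrier too low: on the same geometries ωB97M-V/def2-TZVP gives 36.9 kcal/mol.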